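How high is the barrier when this carbon radical adds to acrylonitrile, and how long is the forming bond at the saddle point?

Let us read the drawing first: `C(c1nc2c(cccc2)n1Cc1ccc(cc1)Cl)C([CH2:5])(CC)CC.[CH:4](C#N)=[CH2:3]>>c1cc(ccc1Cl)Cn1c(CC([CH2:5][CH2:3][CH:4]C#N)(CC)CC)nc2ccccc21`. In the substrate, C5 is a radical carbon with two hydrogens, attached to a quaternary carbon that carries two ethyl groups and a methylene arm to the benzimidazole ring system. In the acrylonitrile, C3 is the terminal methylene carbon and C4 carries the cyano group. C5-C3 forms, C3-C4 becomes single, and the product has its radical centre at C4, beside the cyano group.

As drawn, the step is an addition of a carbon radical to an alkene that bears an acceptor group.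

The forecaster reasoned that the primary radical at C5 was mildly nucleophilic and the alkene electron-poor. It expected this polar match to lower the barrier. The forecaster thought the quaternary carbon beside C5 would raise it slightly. The forecaster argued that contacts between the partners might be partly lost at the transition state, and that tying them together should cost some vibrational entropy. The forecaster judged the addition clearly exothermic, so it expected an early transition state with a long forming bond.

The computed geometry shows a C5-C3 separation of 2.33 Å at the saddle point and a C5-C3 distance of 1.54 Å at the product end. The blind forecast of 2.30 Å for C5-C3 in the transition structure lay 0.03 Å too short. The alkene bond shows a C3-C4 separation of 1.33 Å at the start of the path, a C3-C4 distance of 1.36 Å at the saddle point and a C3-C4 distance of 1.49 Å at the product end.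

Now the energy: gas-phase free energy (low modes treated after Grimme, at 298 K and 1 atm) is meant, measured from the partners' complex. A neural network potential named OrbMol v2 provided energies and coordinates. This step has a barrier that comes to 6.9 kcal/mol. The blind guess of 9.0 kcal/mol for the barrier ended up 2.1 kcal/mol too high. Last comes a -25.9 kcal/mol reaction energy between the minima at either end. Just one starting conformer and arrangement of the partners was followed. The potential aims to copy ωB97M-V in def2-TZVPD.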